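In `CC(C)C[C:1]1=[C:5](C)[CH2:2][O:9][C:4](=O)[CH2:6]1>>CC(C)C[C:1]([C:5](C)=[CH2:2])=[CH2:6].O=[C:4]=[O:9]`, C6-C4 and C2-O9 are the two bonds that break, and no bond forms between atoms that start apart. The step drawn here, read from left to right, is a retro-hetero-Diels-Alder loss of carbon dioxide from a 3,6-dihydro-2-pyranone to a diene.

What are you looking at on the left? The reactant `C[C:5]1=[C:1](CC(C)C)[CH2:6][C:4](=O)[O:9][CH2:2]1` is a six-membered ring, and you can walk it through C1, C5, C2, O9, C4 and C6, with a double bond joining C1 and C5. What sits on those atoms? C1 carries an isobutyl group and C5 a methyl group. C2 and C6 are methylene carbons, each with two hydrogens. C4 is the carbonyl carbon of the ring's ester group, bound to O9 and C6, and O9 is the ring oxygen, bound to C2 and C4.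

Which atoms leave? C4, its carbonyl oxygen and O9 come away as carbon dioxide, `O=[C:4]=[O:9]`, and O9-C4 rises to a double bond. What becomes of the four ring carbons that remain? You now have them as the chain C6, C1, C5, C2 of the diene `[CH2:2]=[C:5](C)[C:1](=[CH2:6])CC(C)C`: C6-C1 rises to a double bond, C5-C2 rises to a double bond, and C1-C5 drops to a single bond.

A solvent model enters by single points alone, on the geometries optimised in the gas phase; all barriers rest on electronic energies from B3LYP-D3(BJ)/def2-SVP; each barrier stands above the reactant at its lowest located minimum. This step's barrier is 40.0 kcal/mol in the gas phase and 36.5 kcal/mol in a conductor-like polarizable continuum model of acetonitrile, a shift of -3.5 kcal/mol with the change of medium. Across the 493 steps counted in this class, the median of the shifts is -2.4 kcal/mol, and -4.2 kcal/mol to -0.8 kcal/mol is the span of eight in ten; this step, itself counted, lies within that span. With a further step of the class in view, the class's rule gives that step's barrier in the conductor-like model of acetonitrile as the one in the gas phase less 2.4 kcal/mol, the margin being 1.8 kcal/mol, the span's greatest distance from the median; no error of a continuum model is in that margin, only the spread of the shift; at 1.8 kcal/mol the margin is over half of the median's 2.4 kcal/mol: the rule says which way the barrier shifts rather than how far. For the step at hand, 40.0 kcal/mol less 2.4 kcal/mol gives 37.6 kcal/mol, beside 36.5 kcal/mol computed in the conductor-like model of acetonitrile, and that leaves 1.1 kcal/mol, inside the margin; the barrier in the gas phase, left as it is, lies 3.5 kcal/mol from the value computed in the conductor-like model of acetonitrile.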